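Let us start with what is drawn. Our reactant is `C[N:5]([N:9](C)C)[NH:3][CH2:2][C:7](=O)O`. Three nitrogens stand in a row. N9 at one end carries two methyl groups, N5 in the middle carries one methyl group, and N3 carries a hydrogen. N3 is bonded to the methylene carbon C2, and C2 is bonded to C7, the carbon of the carboxylic acid group. The products are `C/[N:5]=[NH+:3]/[CH2-:2]` and `C[N:9](C)[C:7](=O)O`. Comparing the two sides, N9-C7 forms, C2-C7 breaks and N5-N9 breaks. The carboxyl carbon therefore moves from carbon to nitrogen and takes the dimethylamino nitrogen away with it. In the fragment that stays, C2 is drawn with a negative charge, N3 with a positive one, and N5-N3 rises to a double bond. The reacting atoms N9, N5, N3, C2 and C7 make up a ring of five atoms at the transition state.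

What would one expect from the structures alone? The forecaster reasoned that N9 would act as a nucleophile toward the carboxyl carbon, so that the path should open with the bonding of N9 to C7. It thought that the two cleavages would be paid for only once the new bond is substantially there, which is where its order of N9-C7 and N5-N9 came from. The forecaster pictured an addition and then a fragmentation, and it expected both to pass over one transition state. The forecaster judged the cleavage of the carbon-carbon bond to a carbanion beside a diazenium centre to be costly. It assumed that charge-separated products would make the step strongly uphill, so the transition state should lie late and the barrier should be high.

Now we walk along the path. We need conventions on the board before anything else: barriers are counted from the minimum at the reactant end of the path; unless something else is named they are given in electronic energy, in the gas phase, at B3LYP-D3(BJ)/def2-SVP. For the bonds, charges are IAO charges and bond orders are Wiberg bond orders in the IAO basis.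

At the reactant end of the stretch we look at where N9 stands relative to C7 and at the two old bonds: 2% into the stretch of the path in which the bonds change, the electronic energy at B3LYP-D3(BJ)/def2-SVP in the gas phase stands at 14.4 kcal/mol above the minimum at the reactant end of the path; N9-C7 is 2.11 Å long (bond order 0.20), C2-C7 is 1.53 Å long (0.93), N5-N9 is 1.47 Å long (0.96).

Next we ask how high the top is. The calculation gives a barrier of 39.2 kcal/mol in electronic energy above the minimum at the reactant end of the path at B3LYP-D3(BJ)/def2-SVP in the gas phase. Beside it we write a barrier of 43.1 kcal/mol in electronic energy above the minimum at the reactant end of the path at ωB97M-V/def2-TZVP//B3LYP-D3(BJ)/def2-SVP in the gas phase. On the height, the blind forecast of 48.0 kcal/mol for the barrier in electronic energy above the minimum at the reactant end of the path at B3LYP-D3(BJ)/def2-SVP in the gas phase came out 8.8 kcal/mol too high.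

Where on the stretch does that top sit? The transition state lies at 59% of the stretch of the path in which the bonds change. The blind forecast that the transition state would be late does not hold: judged by how far the bond changes have come, the transition state is central.

Then the sequence of the three bonds, which is what we really want on the whiteboard. We take the new bond and the carbon-carbon bond as one pair: along the path N9-C7 changes before C2-C7. For the nitrogen-nitrogen bond against the same carbon-carbon bond, along the path C2-C7 lags behind N5-N9. That leaves the pair N9-C7 and N5-N9, and for these two the blind forecast that N9-C7 would change before N5-N9 along the path stays open: the calculation does not settle it. As to the form of the whole path, the forecast that the path would run in two stages holds: the path runs in two stages through a single transition state, with no minimum between them.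

Finally we go to the product end and look at the same three distances once more, now with the carbamic acid and the three-atom fragment apart: 99% into the stretch of the path in which the bonds change, the electronic energy at B3LYP-D3(BJ)/def2-SVP in the gas phase stands at 17.6 kcal/mol above the minimum at the reactant end of the path; N9-C7 is 1.39 Å long (bond order 1.11), C2-C7 is 2.43 Å long (0.07), N5-N9 is 2.74 Å long (0.01).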